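Which bonds have to be made, and which have to change, between the labelled atoms of `COC(=O)[c:11]1[n:3][n:2][cH:8][n:7][n:9]1.CC(=O)[C:5]#[CH:6]>>COC(=O)[C@:11]12[N:3]=[N:2][C@H:8]([N:7]=[N:9]1)[C:5](C(C)=O)=[CH:6]2`? As drawn, from left to right, this step is a Diels-Alder reaction of an azine with an alkyne.

The bonds to be made are C11-C6 and C8-C5, and both are new on the product side. No pair of bonded atoms comes apart: every other change is one of bond order. The azine `COC(=O)[c:11]1[n:3][n:2][cH:8][n:7][n:9]1` is a six-membered ring of four nitrogens, N2, N3, N7 and N9, and two carbons, C8 and C11, which stand opposite each other in the ring. C11 carries the methyl ester group and C8 a hydrogen. The alkyne `[CH:6]#[C:5]C(C)=O` has its triple bond between C5 and C6; C5 carries the acetyl group and C6 a hydrogen. As drawn, the new bonds join the ester-bearing ring carbon to the hydrogen-bearing alkyne carbon, and the hydrogen-bearing ring carbon to the acetyl-bearing alkyne carbon. In the former azine ring, C11-N3, C11-N9, N2-C8 and N7-C8 each drop to a single bond, while N3-N2 and N9-N7 each rise to a double bond. C6-C5 drops from a triple to a double bond. The product `COC(=O)[C@:11]12[CH:6]=[C:5](C(C)=O)[C@H:8]([N:2]=[N:3]1)[N:7]=[N:9]2` is one bicyclic molecule with C11 and C8 as its bridgeheads, linked by three bridges of two atoms each: N3-N2, N9-N7 and C6-C5.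

Energies, geometries and harmonic frequencies alike come from B3LYP-D3(BJ)/def2-SVP, gas phase; throughout this class two molecules become one; both reaction energies are differences between the separate, relaxed molecules of the two sides, product side less reactant side; each species counts as an ideal gas at 1 atm, 298.15 K; what is called the entropy term is minus the temperature times the change of entropy: plus where entropy is lost, minus where it is gained. The correction of this step is +18.0 kcal/mol: its reaction energy is -51.1 kcal/mol in electronic energy and -33.1 kcal/mol in free energy. One molecule is left where two moved and turned freely, their lost motion now vibration: the entropy term alone comes to +15.7 kcal/mol; zero-point energy and thermal enthalpy make up the other +2.3 kcal/mol of the correction. Across all classes, over 30,148 computed steps in which two molecules become one (none larger than 28 non-hydrogen atoms), the corrections have their median at +18.1 kcal/mol; +16.0 kcal/mol to +19.8 kcal/mol holds four in five; so the rule by the count of molecules reads, for a step of no known class: its electronic reaction energy plus 18.1 kcal/mol, with 2.1 kcal/mol as the margin. That margin comes from the classes counted, most of them cycloadditions, and does not hold for every class: many steps that join two molecules add only about 15 kcal/mol. Among 182 counted steps of this class the median correction is +17.7 kcal/mol; +15.7 kcal/mol to +19.3 kcal/mol holds four in five; this step's own correction lies inside that range. To estimate the reaction energy in free energy of a further step of this class, add 17.7 kcal/mol to its electronic reaction energy and allow a margin of 2.0 kcal/mol, the greatest distance from the median inside that range; at least four in five of the counted steps lie within it; it is the correction's spread that the margin measures: how accurate the reaction energy is at this level is another matter. This step by the count of molecules: -33.0 kcal/mol, against -33.1 kcal/mol from the calculation, a gap of 0.1 kcal/mol, inside the count's margin of 2.1 kcal/mol. The class's rule on this step: -51.1 kcal/mol plus 17.7 kcal/mol gives -33.4 kcal/mol, which lies 0.3 kcal/mol from the computed -33.1 kcal/mol, inside the class's margin of 2.0 kcal/mol; of the two the rule by the count of molecules lands nearer.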